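`C[C:5](Cl)=[C:9]=O.C1C[CH:8]=[CH:2]O1`

Which bonds have to be made and broken between C5, C9, C2 and C8 in `C[C:5](Cl)=[C:9]=O.C1C[CH:8]=[CH:2]O1>>C[C@@:5]1(Cl)[C:9](=O)[C@H:2]2OCC[C@@H:8]12`?

As drawn, from left to right, this step is a [2+2] cycloaddition of a ketene with an alkene to a cyclobutanone.

Two bonds form, C5-C8 and C9-C2. C5-C9 drops to a single bond, and C2-C8 drops to a single bond. The two molecules meet one to one, and the product holds every atom of both.

What does the ketene carry at its reacting atoms? Its two double bonds meet at C9, which is bonded to C5 on one side and to the oxygen atom on the other. C9 bears nothing else. C5 carries a methyl group and a chlorine atom, and it has no hydrogen.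

What does the alkene carry? It is a five-membered ring of four carbons and one oxygen, with its only double bond between C8 and C2. C2 bears the ring oxygen and one hydrogen. C8 bears a ring methylene group and one hydrogen. A second methylene group links that one to the ring oxygen, and neither methylene group is a reacting atom.

Which end of one molecule meets which end of the other? The carbonyl carbon C9 joins C2, the alkene carbon that bears the ring oxygen. The chlorine-bearing C5 joins C8, the alkene carbon with the methylene neighbour.

What is new in the product? A four-membered ring of C5, C9, C2 and C8 now shares the C2-C8 bond with the five-membered ring. C9 is a ketone carbon between C5 and C2. C5, C2 and C8 are stereocentres, each drawn with a defined configuration.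

Both barriers count from the separated molecules, at B3LYP-D3(BJ)/def2-SVP in the gas phase, with geometries and harmonic frequencies of that level; in this class two molecules meet at the saddle point. Added here is the change in zero-point energy, the energy that a molecule's vibrations keep even at absolute zero. The barrier goes from 20.1 kcal/mol in electronic energy to 21.1 kcal/mol with zero-point energy: by +1.0 kcal/mol. Over 86 counted reactions of the class: a median of +1.4 kcal/mol, +0.9 kcal/mol to +1.9 kcal/mol for four in five. For a further reaction of the class: its electronic barrier plus 1.4 kcal/mol, margin 0.5 kcal/mol: enough in at least four of five counted reactions. This reaction's own sum, 21.5 kcal/mol, misses the computed 21.1 kcal/mol by 0.4 kcal/mol: inside the margin.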